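How high is the barrier in `COC[C:1](COC)=[S+:2][O-:4].FC(F)(F)[C:6]#[CH:5]>>COC[C:1]1(COC)[S:2][O:4][C:6](C(F)(F)F)=[CH:5]1`, and how far along the path does its transition state stand?

The forecaster pictured the sulfine as a three-atom dipole, with C1 and O4 as its ends and S2 in the middle. The forecaster reasoned that C1 would be the nucleophilic end of that dipole. It thought the two methoxymethyl groups would keep C1 nucleophilic.

Before we follow that reasoning further, let us name the step and read the drawing. The step drawn here, read from left to right, is a 1,3-dipolar cycloaddition of a sulfine (a thiocarbonyl oxide) to an alkyne. Partner A is `COC[C:1](COC)=[S+:2][O-:4]`, which bears C1, S2 and O4, and partner B is `[CH:5]#[C:6]C(F)(F)F`, which bears C5 and C6. C1 bears the two methoxymethyl groups, C6 bears the trifluoromethyl group, and C5 is the terminal carbon of the triple bond. C1-C5 and O4-C6 are the new bonds, and they close a five-membered ring of C1, S2, O4, C6 and C5. In the drawn product, C1-S2 has dropped to a single bond and C5-C6 is a double bond.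

Now back to the forecaster. It reasoned that the trifluoromethyl group would make C5, the carbon remote from it, the electrophilic site. The forecaster concluded that the two polarities would match. It expected C1-C5 to lead and O4-C6 to lag, and so it guessed a shorter C1-C5 and a longer O4-C6 at the transition state. The forecaster expected the electron-poor alkyne to hold the barrier down for a dipole of this type. It pictured both new bonds as partly made at the transition state, with the ring still open. It also expected a clearly exothermic step, as two pi bonds would become two sigma bonds. From these two points it concluded that the transition state would be central, neither reactant-like nor product-like.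

Let us take the geometry from the calculation next. It locates a saddle point with a single imaginary frequency of 396i cm-1, and along the path the bonds change in one stage. The optimised structure has C1-C5 measuring 2.24 Å at the transition state. The forecast of 2.15 Å for C1-C5 is 0.09 Å shorter than the calculated value and counts as a hit. The other new bond shows O4-C6 measuring 2.15 Å. The forecast of 2.40 Å for O4-C6 is 0.25 Å longer than the calculated value. The guess that C1-C5 would be shorter than O4-C6 at the transition state does not hold. For scale, the finished ring has C1-C5 measuring 1.51 Å at the product end of the path and O4-C6 measuring 1.35 Å.

How far have the bonds come? The charges are IAO charges and the bond orders are of Wiberg's kind, in the IAO basis, at B3LYP-D3(BJ)/def2-SVP. The two forming bonds appear as C1-C5 with a bond order of 0.32 at the transition state and O4-C6 with a bond order of 0.28. The three bonds of the starting skeleton appear as C1-S2 with a bond order of 1.32, C5-C6 with a bond order of 2.50 and S2-O4 with a bond order of 1.16. C1-C5 has covered 31% of the way to its product bond order, and O4-C6 has covered 25% of the way to its product bond order. On average the two forming bonds stand at 28% of their change in bond order. As to the place of this structure along the path, the blind forecast that the transition state would be central does not hold: the saddle point is early.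

What about charge flow between the two molecules? Looking at the frontier orbitals, the gap from the HOMO of partner A to the LUMO of partner B at B3LYP-D3(BJ)/def2-SVP, 6.4 eV, is smaller than the gap from the HOMO of partner B to the LUMO of partner A at B3LYP-D3(BJ)/def2-SVP, 6.7 eV. Partner A has given up 0.05 e of charge at the transition state, and partner B has taken up 0.05 e of charge at the transition state.

That leaves the energies. For all of them, unless something else is named, an energy here is an electronic energy at ωB97M-V/def2-TZVP on geometries from B3LYP-D3(BJ)/def2-SVP in the gas phase, and a barrier is counted from the separated molecules. The overall step carries a reaction energy in electronic energy between the separate, relaxed molecules of the two sides at ωB97M-V/def2-TZVP//B3LYP-D3(BJ)/def2-SVP in the gas phase that comes to -59.0 kcal/mol. To see what the climb costs, note that the 11.9 kcal/mol of electronic energy to distort partner A, the 9.5 kcal/mol of electronic energy to distort partner B and the electronic interaction energy of -13.4 kcal/mol between them add up to the barrier of 8.0 kcal/mol in electronic energy above the separated molecules at B3LYP-D3(BJ)/def2-SVP in the gas phase. Keeping the structures of the saddle point and of the minima on both sides as B3LYP-D3(BJ)/def2-SVP gave them, the barrier in electronic energy above the separated molecules in the gas phase is 8.0 kcal/mol at B3LYP-D3(BJ)/def2-SVP, 7.8 kcal/mol at B3LYP-D3(BJ)/6-31G(d), 18.7 kcal/mol at M06-2X/def2-TZVP, 15.5 kcal/mol at PBE0-D3(BJ)/def2-TZVP and 18.1 kcal/mol at ωB97M-V/def2-TZVP. The blind forecast of 17.0 kcal/mol for the barrier in electronic energy above the separated molecules at ωB97M-V/def2-TZVP//B3LYP-D3(BJ)/def2-SVP in the gas phase lies 1.1 kcal/mol under the calculated value and counts as a hit.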